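`C[C:6]1=[C:7](c2ccccc2F)[CH2:3][C:2](=[O:4])[CH2:8]1`

Let us start with what sits around the carbonyl carbon. C2 carries O4 and has a methylene carbon on each side, C3 and C8. Each of those methylenes is attached to one carbon of the double bond between C6 and C7, and these five carbons make up the ring. C6 carries a methyl group; C7 carries a phenyl ring with fluorine next to its point of attachment.

We write the step on the board as `C[C:6]1=[C:7](c2ccccc2F)[CH2:3][C:2](=[O:4])[CH2:8]1>>C[C:6]([C:7](c1ccccc1F)=[CH2:3])=[CH2:8].[C-:2]#[O+:4]`.

As drawn, from left to right, this step is a cheletropic loss of carbon monoxide from a cyclic ketone to a diene.

Reading across, C3-C2 and C8-C2 break, two bonds in all, and C2 leaves with O4 as carbon monoxide. C3-C7 rises to a double bond. C6-C8 rises to a double bond as well. C7-C6 drops to a single bond, and C2-O4 rises to a triple bond. How high is the saddle point between these two sides? How far does that number differ from one level to another? And what does the whole step cost at each level?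

We have one set of structures to work with: the saddle point and the minima on both sides are optimised at B3LYP-D3(BJ)/def2-SVP, and each other level is a single point on those structures. Unless something else is named, an energy here is an electronic energy at B3LYP-D3(BJ)/def2-SVP in the gas phase, and a barrier is counted from the reactant at its lowest located minimum.

For the passage from the ketone to the saddle point, the calculation gives a 55.8 kcal/mol barrier in electronic energy above the reactant at its lowest located minimum at B3LYP-D3(BJ)/def2-SVP in the gas phase. Now the single points, one at a time. The first brings a 57.8 kcal/mol barrier in electronic energy above the reactant at its lowest located minimum at ωB97M-V/def2-TZVP//B3LYP-D3(BJ)/def2-SVP in the gas phase. With the second we have a 61.0 kcal/mol barrier in electronic energy above the reactant at its lowest located minimum at ωB97X-D/6-311+G(d,p)//B3LYP-D3(BJ)/def2-SVP in the gas phase.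

Now we turn to the far end of the step, the diene and carbon monoxide apart from each other. The geometry's own level assigns a reaction energy in electronic energy between the separate, relaxed molecules of the two sides at B3LYP-D3(BJ)/def2-SVP in the gas phase that comes to 33.3 kcal/mol. The first single point brings a reaction energy in electronic energy between the separate, relaxed molecules of the two sides at ωB97M-V/def2-TZVP//B3LYP-D3(BJ)/def2-SVP in the gas phase that comes to 27.3 kcal/mol. With the second we have a reaction energy in electronic energy between the separate, relaxed molecules of the two sides at ωB97X-D/6-311+G(d,p)//B3LYP-D3(BJ)/def2-SVP in the gas phase that comes to 31.9 kcal/mol.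

Back at the saddle point, how far does each single point stand from the geometry's own level? Set against B3LYP-D3(BJ)/def2-SVP, ωB97M-V/def2-TZVP//B3LYP-D3(BJ)/def2-SVP raises the barrier, counted from the reactant at its lowest located minimum, by 2.1 kcal/mol, both in electronic energy in the gas phase. And for the second single point, set against B3LYP-D3(BJ)/def2-SVP, ωB97X-D/6-311+G(d,p)//B3LYP-D3(BJ)/def2-SVP raises the barrier, counted from the reactant at its lowest located minimum, by 5.2 kcal/mol, both in electronic energy in the gas phase.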